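Let us begin with what the forecaster could see: the two structures, the bonds that change, the level, the medium and the question asked. It could see no number of the calculation, no energy, no length, no bond order. We put the step on the board as drawn: `CCC[S@:1]([CH2:4][C:6](C)=[CH2:9])=[N:5]C(C)=O>>CCC[S:1][N:5](C(C)=O)[CH2:9][C:6](C)=[CH2:4]`. As drawn, from left to right, this step is a [2,3] rearrangement of an allyl sulfilimine to an N-allyl sulfenamide.

Let us read the left side. S1 bears a propyl group, a double bond to N5 and the allyl chain through C4. C6 carries a methyl group and a double bond to C9. N5 bears the acetyl group. On the right side, S1 keeps its propyl group and is joined to N5 by a single bond, and N5 now holds C9 and the acetyl group as well. So C9-N5 forms and C4-S1 breaks. C6-C4 rises to a double bond, and C9-C6 drops to a single bond.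

Now the forecaster's reasoning, from those structures alone. The forecaster pictured nitrogen as polarized negative against sulfur and ready to attack C9. It judged that losing the ylide and gaining a normal carbon-nitrogen bond should make the step clearly exothermic. The forecaster assumed that related shifts would be a fair guide to the barrier, and it guessed a figure from them. It concluded that an exothermic step should have an early transition state. It expected C4-S1 to be stretched but not yet far gone at that point, and it expected C9-N5 to be still long. The forecaster guessed a length for each of the two bonds.

We turn to the calculation, and to energy. Energies are given in electronic energy at M06-2X/def2-TZVP//B3LYP-D3(BJ)/def2-SVP in the gas phase and a barrier is counted from the reactant at its lowest located minimum, unless something else is named. How high is the climb from the sulfilimine to the transition state? The calculation gives a barrier of 24.5 kcal/mol at M06-2X/def2-TZVP//B3LYP-D3(BJ)/def2-SVP in the gas phase, in electronic energy, above the reactant at its lowest located minimum. The blind forecast of 19.0 kcal/mol for the barrier in electronic energy above the reactant at its lowest located minimum at M06-2X/def2-TZVP//B3LYP-D3(BJ)/def2-SVP in the gas phase turned out 5.5 kcal/mol too low. For the whole step we have a reaction energy of -21.7 kcal/mol at M06-2X/def2-TZVP//B3LYP-D3(BJ)/def2-SVP in the gas phase, in electronic energy, between the reactant and the product, each at its lowest located minimum.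

Now the geometry, one bond at a time. At the bond that breaks, we start from C4-S1 measuring 1.86 Å at the reactant end of the path. Beside that stands C4-S1 measuring 2.51 Å at the transition state, and the forecast of 2.40 Å for C4-S1 turned out 0.11 Å too short, which counts as a hit. The bond that forms has C9-N5 measuring 1.47 Å at the product end of the path. Going back along the path, we find C9-N5 measuring 2.29 Å at the transition state, and the forecast of 2.15 Å for C9-N5 turned out 0.14 Å too short, which counts as a hit. The optimised saddle point has a single imaginary frequency of 227i cm-1. Of the stretching of the two forming and breaking bonds in the imaginary mode, C9-N5 makes up 71%.

Two more quantities come next. By bond order is meant the Wiberg bond order in the IAO basis, by charge the IAO charge, at B3LYP-D3(BJ)/def2-SVP. On sulfur we find 0.84 e on S1 at the reactant end of the path beside 0.51 e on S1 at the transition state. The allyl end that leaves sulfur has -0.34 e on C4 at the reactant end of the path beside -0.26 e on C4 at the transition state. The allyl end that meets nitrogen has -0.29 e on C9 at the reactant end of the path beside -0.21 e on C9 at the transition state.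

For the two bonds on the board we have C9-N5 with a bond order of 0.28 and C4-S1 with a bond order of 0.33. The allyl chain shows C6-C4 with a bond order of 1.44 and C9-C6 with a bond order of 1.47. How far has each bond come? C9-N5 has made 28% of its change in bond order, and C4-S1 has made 62% of its change in bond order. C4-S1 is further along than C9-N5 at the transition state. Along the path the bonds change in one stage. On average the two forming and breaking bonds stand at 45% of their change in bond order at the transition state. The blind forecast that the transition state would be early does not hold: the transition state is central.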